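`[CH:4]#[N+:5][NH-:3].c1coc([C:8]#[CH:9])n1>>c1coc(-[c:8]2[cH:4][n:5][nH:3][cH:9]2)n1`

`[CH:4]#[N+:5][NH-:3].Brc1ccc([C:8]#[CH:9])cc1>>Brc1ccc(-[c:8]2[cH:4][n:5][nH:3][cH:9]2)cc1`

The two reactions drawn here belong to one class: read from left to right, each is a 1,3-dipolar cycloaddition of a nitrile imine to an alkyne.

Same in both: the nitrile imine `[CH:4]#[N+:5][NH-:3]`, a three-atom chain. C4 carries one hydrogen and is triple-bonded to N5, which has the positive formal charge; N3 carries one hydrogen and the negative formal charge. Its alkyne partner is terminal in both cases: C9 bears hydrogen, C8 bears the substituent. The oxazol-2-yl member uses `C#Cc1ncco1`, the 4-bromophenyl member `C#Cc1ccc(Br)cc1`.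

Bond changes, same for both: two bonds form, C4-C8 and N3-C9, and that closes a five-membered ring of C4, N5, N3, C9 and C8. No bond is drawn as breaking. The triple bonds C4-N5 and C8-C9 stay on as ring bonds, no longer triple, and the formal charges are gone.

The one change is the group on C8, so it sits directly on an atom that gains a bond. In the oxazol-2-yl member it is a five-membered ring, attached through the carbon between its oxygen and nitrogen. In the 4-bromophenyl member it is a benzene ring with bromine opposite the attachment point.

Products are pyrazoles with N3 still carrying its hydrogen and the group on C8, between C4 and C9: `c1coc(-c2cn[nH]c2)n1` for the oxazol-2-yl member, `Brc1ccc(-c2cn[nH]c2)cc1` for the 4-bromophenyl member.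

Gaps of 1.0 kcal/mol or less are left uncalled; one set of geometries, from B3LYP-D3(BJ)/def2-SVP, serves both kinds of energy, and the harmonic frequencies come from there too; for either member a barrier is the height above the separated molecules; the level B3LYP-D3(BJ)/def2-SVP and the gas phase apply to every barrier here; for the free energies every molecule counts as an ideal gas at 1 atm and 298.15 K; the free energy, unlike the electronic energy, counts that two separate molecules give up free motion to reach one saddle point.

In electronic energy one finds a barrier of 2.4 kcal/mol for the oxazol-2-yl member and of 7.0 kcal/mol for the 4-bromophenyl member, a gap of 4.6 kcal/mol with the oxazol-2-yl member as the lower.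

For the oxazol-2-yl member the barrier in free energy is 14.6 kcal/mol, for the 4-bromophenyl member it is 18.6 kcal/mol, a gap of 4.0 kcal/mol with the oxazol-2-yl member as the lower.

The oxazol-2-yl member's barrier moves by +12.2 kcal/mol from electronic energy to free energy, the 4-bromophenyl member's by +11.6 kcal/mol; the 4-bromophenyl member's barrier less the oxazol-2-yl member's makes a gap of +4.6 kcal/mol before the change and of +4.0 kcal/mol after, a move of 0.6 kcal/mol.

Among 59 counted pairs that 82 reactions of the class form, the sizes of the moves have these medians: 12.1 kcal/mol for a barrier, 0.5 kcal/mol for a gap; for eight of ten gaps the move is 0.8 kcal/mol or less; among the 28 pairs with a called gap in electronic energy the order is the same in free energy for 20, the other way round for none and too close to call for 8; this pair is among those counted.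

With a further pair of the class in view, take the gap in electronic energy as the estimate of the gap in free energy, usually to within 0.8 kcal/mol; the barriers themselves move at least twice as far: 12.1 kcal/mol in the median against 0.5 kcal/mol; how true the harmonic treatment is lies outside these numbers.

For this pair the gap's move is 0.6 kcal/mol: within the 0.8 kcal/mol that covers eight cases of ten; the order of the two holds, with the oxazol-2-yl member the lower in electronic energy as in free energy.

How often such an estimate holds was counted on some computed cases of the class; for further cases it may hold less often.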